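`CO[C:7]1=[CH:2][CH:9]=[CH:5][C@@H:4]1[SiH3:8]>>CO[C:7]1([SiH3:8])[CH:2]=[CH:9][CH:5]=[CH:4]1`

`C[C:7]1=[CH:2][CH:9]=[CH:5][C@@H:4]1[SiH3:8]>>C[C:7]1([SiH3:8])[CH:2]=[CH:9][CH:5]=[CH:4]1`

Read from left to right, both reactions drawn here are of one class: each is a [1,5]-sigmatropic shift of a silyl group around a cyclopentadiene ring.

The single change between the two structures is the group on C7: a methoxy group in the methoxy member, a methyl group in the methyl member. Each reactant is a cyclopentadiene, a five-membered carbon ring of C7, C2, C9, C5 and C4, with double bonds between C7 and C2 and between C9 and C5. A silyl group, with its silicon atom Si8, stands on C4, which also bears one hydrogen. In both reactions the Si8-C7 bond forms and the Si8-C4 bond breaks. C4-C5 rises to a double bond and C2-C9 rises to a double bond; C7-C2 drops to a single bond and C9-C5 drops to a single bond. The changed group thus sits on the atom that gains the bond to silicon, next to the atom that loses it. Each product is a cyclopentadiene whose C7 carries both the silyl group and the changed group.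

The barriers are given in electronic energy, all of them at B3LYP-D3(BJ)/def2-SVP; gaps of 1.0 kcal/mol or less are left uncalled; the two barriers have the same kind of zero: the reactant at its lowest located minimum; both media use one set of geometries, optimised in the gas phase. The methoxy member comes to a barrier of 20.9 kcal/mol in the gas phase, the methyl member to one of 15.3 kcal/mol, a gap of 5.6 kcal/mol with the methyl member as the lower. In a conductor-like polarizable continuum model of acetonitrile the barrier is 20.9 kcal/mol for the methoxy member and 15.1 kcal/mol for the methyl member; the gap is 5.8 kcal/mol, and the lower barrier is the methyl member's. From the gas phase to the conductor-like model of acetonitrile the methoxy member's barrier moves by 0.0 kcal/mol and the methyl member's by -0.2 kcal/mol; the methyl member's barrier less the methoxy member's makes a gap of -5.6 kcal/mol before the change and of -5.8 kcal/mol after, a move of 0.2 kcal/mol. With 132 pairs of 107 reactions of this class counted, the same change of medium moves a barrier by 0.1 kcal/mol in the median and a pair's gap by 0.2 kcal/mol, sizes without sign; eight of ten gaps move by 0.5 kcal/mol or less; 98 of the pairs have a gap that is called in the gas phase: in the conductor-like model of acetonitrile the order is kept in 95 of these, turned round in none and too close to call in 3; this pair is one of those counted. Should a further pair of this class come up, take the gap in the gas phase as the estimate of the gap in the conductor-like model of acetonitrile, usually to within 0.5 kcal/mol; a barrier by itself moves by 0.1 kcal/mol in the median, no further than a gap (0.2 kcal/mol); these numbers leave aside how near the continuum model comes to the truth. With 0.2 kcal/mol, the move of this pair's gap lies within the allowance of 0.5 kcal/mol; the pair's order holds: the methyl member has the lower barrier in the gas phase and in the conductor-like model of acetonitrile.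

How often such an estimate holds was counted on some computed cases of the class; for further cases it may hold less often.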